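The two reactants are `C[CH-:9]/[NH+:8]=[CH:3]/O` and `C[CH2:2]C`, and the product is `C[CH:9]([NH:8][CH2:3]O)[CH:2](C)C`. In the first reactant C9 carries a methyl group, a hydrogen and a formal negative charge. Its neighbour N8 carries a hydrogen and a formal positive charge and is drawn with a double bond to C3. C3 bears a hydroxyl group and a hydrogen. In the second reactant, propane, C2 is the middle carbon, flanked by two methyl groups, and H2 is one of its hydrogens. In the product C2 is bonded to C9, and the former H2 stands on C3, which is then a saturated carbon between N8 and the hydroxyl group. Read off the drawings, C9-C2 forms, C3-H2 forms and C2-H2 breaks, all in the same step. The formal charges on C9 and N8 are gone in the product.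

Several things are open. Does the path contain one stage or several? Where on it does the transition state lie? How far has each of the three bonds come at that place? How high is the barrier?

Two conventions come in at this place. For the bonds, bond orders are Wiberg bond orders in the IAO basis. For the energies, unless something else is named, an energy here is an electronic energy at B3LYP-D3(BJ)/def2-SVP in the gas phase, and a barrier is counted from the complex of the two partners.

The path is followed from the reactant end, and the things to look at there are the distance from C2 to C9, the distance from H2 to C3, and the state of the bond that holds H2 on C2. In the calculation, at 1% of the stretch of the path in which the bonds change the electronic energy at B3LYP-D3(BJ)/def2-SVP in the gas phase is 14.8 kcal/mol above the complex of the two partners, with C9-C2 at 2.81 Å (bond order 0.03), C3-H2 at 1.89 Å (0.06), C2-H2 at 1.09 Å (0.88).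

As for the shape of the whole path, the path runs in one stage. On the position of the saddle point, the transition state lies at 28% of the stretch of the path in which the bonds change. The hydrogen H2 stands between two carbons there, and C2 faces C9 across a gap; the question is which of the two new bonds has come further. According to the computed bond orders, at the transition state, C9-C2 is less advanced than C3-H2. Each bond also has its own mark along the path: C3-H2 is half changed at 27% of the stretch of the path in which the bonds change, and C2-H2 is half changed at 27% of that stretch. For the carbon-carbon bond, C9-C2 is half changed at 36% of that stretch.

Beyond the saddle point the thing to look at is where H2 now stands, and what separation remains between C2 and C9. The optimised path shows that at 50% of the stretch of the path in which the bonds change the electronic energy at B3LYP-D3(BJ)/def2-SVP in the gas phase is 20.9 kcal/mol above the complex of the two partners, with C9-C2 at 2.48 Å (bond order 0.60), C3-H2 at 1.11 Å (0.85), C2-H2 at 1.90 Å (0.09).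

What remains is the height of the climb. The saddle point corresponds to a barrier of 31.2 kcal/mol in electronic energy above the complex of the two partners at B3LYP-D3(BJ)/def2-SVP in the gas phase. A single-point energy on the same geometries yields a barrier of 30.8 kcal/mol in electronic energy above the complex of the two partners at ωB97M-V/def2-TZVP//B3LYP-D3(BJ)/def2-SVP in the gas phase.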